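`Brc1ccc([C:2]2=[CH:5][CH2:4]O[CH2:6]2)cc1`

When the group on C2 of this five-membered ring is varied, which quantity changes from member to member along with the barrier for the loss of dihydrogen?

The one position that varies is C2, and ten groups are tried there: 4-bromophenyl, 3,5-difluorophenyl, 4-acetylphenyl, 4-(methoxycarbonyl)phenyl, tert-butyl, 4-fluorophenyl, 4-cyanophenyl, trimethylsilyl, chloro and trifluoromethyl. The 4-bromophenyl member, `Brc1ccc(C2=CCOC2)cc1`, shows the reaction that all ten share: `Brc1ccc([C:2]2=[CH:5][CH2:4]O[CH2:6]2)cc1>>Brc1ccc(-[c:2]2[cH:5][cH:4]o[cH:6]2)cc1.[H][H]`. Every reactant has a ring of four carbons and one oxygen, with C2 and C5 joined by a double bond. C4 and C6 both stand next to the oxygen, and each gives up one hydrogen: H4-C4 breaks, C6-H6 breaks, and H4-H6 forms in the same step. Inside the ring, C5-C2 drops to a single bond, while C4-C5 and C2-C6 rise to double bonds. The products are `Brc1ccc(-c2ccoc2)cc1` and `[H][H]`.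

What differs sits on C2, an atom that carries no reacting hydrogen. C2 is joined directly to C6, and C4 is reached from C2 through C5. By the atom attached to C2, the members fall into three groups: carbon in eight of them, silicon in the trimethylsilyl member, chlorine in the chloro member. Of the eight, six carry a phenyl ring, five of these with one para substituent and the 3,5-difluorophenyl member with two fluorines. The tert-butyl and trifluoromethyl members have a carbon bearing three methyl groups or three fluorines.

How high are the barriers, how far have the bonds come at the transition state, and what moves along with the barrier? Energies are given in electronic energy at ωB97M-V/def2-TZVP//B3LYP-D3(BJ)/def2-SVP in the gas phase, unless something else is named, and a barrier is counted from the reactant at its lowest located minimum.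

Taking two halogen-bearing phenyl rings, the barrier in electronic energy above the reactant at its lowest located minimum at ωB97M-V/def2-TZVP//B3LYP-D3(BJ)/def2-SVP in the gas phase for the 4-bromophenyl member, 54.1 kcal/mol, and that for the 3,5-difluorophenyl member, 54.1 kcal/mol, are about the same. With a carbonyl group on the ring, the barrier in electronic energy above the reactant at its lowest located minimum at ωB97M-V/def2-TZVP//B3LYP-D3(BJ)/def2-SVP in the gas phase for the 4-acetylphenyl member, 54.0 kcal/mol, and that for the 4-(methoxycarbonyl)phenyl member, 54.0 kcal/mol, are about the same. Setting tert-butyl beside a phenyl ring, the computed values say that the barrier in electronic energy above the reactant at its lowest located minimum at ωB97M-V/def2-TZVP//B3LYP-D3(BJ)/def2-SVP in the gas phase for the tert-butyl member, 53.9 kcal/mol, and that for the 4-fluorophenyl member, 54.2 kcal/mol, are about the same. Silicon on C2 is paired with the cyano-bearing ring: the barrier in electronic energy above the reactant at its lowest located minimum at ωB97M-V/def2-TZVP//B3LYP-D3(BJ)/def2-SVP in the gas phase for the 4-cyanophenyl member, 54.0 kcal/mol, and that for the trimethylsilyl member, 53.1 kcal/mol, are about the same. The chloro and trifluoromethyl groups remain, and in the calculation the barrier in electronic energy above the reactant at its lowest located minimum at ωB97M-V/def2-TZVP//B3LYP-D3(BJ)/def2-SVP in the gas phase for the chloro member, 55.5 kcal/mol, and that for the trifluoromethyl member, 54.7 kcal/mol, are about the same. Across all ten, the calculation gives a range of 2.4 kcal/mol between the lowest and the highest value of the barrier in electronic energy above the reactant at its lowest located minimum at ωB97M-V/def2-TZVP//B3LYP-D3(BJ)/def2-SVP in the gas phase in the series.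

How far has each bond come at the transition state? The charges are IAO charges and the bond orders are of Wiberg's kind, in the IAO basis, at B3LYP-D3(BJ)/def2-SVP. The transition state is central in all ten members. In the computed structure, H4-C4 has made 51% of its change in bond order at the transition state of the trimethylsilyl member, and C6-H6 has made 50% of its change in bond order. The new bond has its own figure: H4-H6 has made 42% of its change in bond order. Turning to the chloro member, C6-H6 has made 51% of its change in bond order at the transition state of the chloro member, and at the transition state of the chloro member, H4-C4 and C6-H6 are about equally far along.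

What of the length of a breaking bond? The optimised structures have C6-H6 at 1.51 Å at the transition state of the chloro member and C6-H6 at 1.50 Å at the transition state of the trimethylsilyl member.

Now the reaction energies, group by group. The two rings with one halogen come with a reaction energy of 14.8 kcal/mol in electronic energy between the separate, relaxed molecules of the two sides at ωB97M-V/def2-TZVP//B3LYP-D3(BJ)/def2-SVP in the gas phase for the 4-bromophenyl member and a reaction energy of 15.0 kcal/mol in electronic energy between the separate, relaxed molecules of the two sides at ωB97M-V/def2-TZVP//B3LYP-D3(BJ)/def2-SVP in the gas phase for the 4-fluorophenyl member. With two fluorines on the ring, the calculation has a reaction energy of 14.7 kcal/mol in electronic energy between the separate, relaxed molecules of the two sides at ωB97M-V/def2-TZVP//B3LYP-D3(BJ)/def2-SVP in the gas phase for the 3,5-difluorophenyl member. The carbonyl-bearing rings bring a reaction energy of 14.8 kcal/mol in electronic energy between the separate, relaxed molecules of the two sides at ωB97M-V/def2-TZVP//B3LYP-D3(BJ)/def2-SVP in the gas phase for the 4-acetylphenyl member and a reaction energy of 14.7 kcal/mol in electronic energy between the separate, relaxed molecules of the two sides at ωB97M-V/def2-TZVP//B3LYP-D3(BJ)/def2-SVP in the gas phase for the 4-(methoxycarbonyl)phenyl member. The cyano-bearing ring stands at a reaction energy of 14.6 kcal/mol in electronic energy between the separate, relaxed molecules of the two sides at ωB97M-V/def2-TZVP//B3LYP-D3(BJ)/def2-SVP in the gas phase for the 4-cyanophenyl member. The remaining carbon groups have a reaction energy of 14.4 kcal/mol in electronic energy between the separate, relaxed molecules of the two sides at ωB97M-V/def2-TZVP//B3LYP-D3(BJ)/def2-SVP in the gas phase for the tert-butyl member and a reaction energy of 14.1 kcal/mol in electronic energy between the separate, relaxed molecules of the two sides at ωB97M-V/def2-TZVP//B3LYP-D3(BJ)/def2-SVP in the gas phase for the trifluoromethyl member. Silicon and chlorine on C2 have a reaction energy of 13.1 kcal/mol in electronic energy between the separate, relaxed molecules of the two sides at ωB97M-V/def2-TZVP//B3LYP-D3(BJ)/def2-SVP in the gas phase for the trimethylsilyl member and a reaction energy of 16.5 kcal/mol in electronic energy between the separate, relaxed molecules of the two sides at ωB97M-V/def2-TZVP//B3LYP-D3(BJ)/def2-SVP in the gas phase for the chloro member.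

Does the reaction energy go along with the barrier here? Among the ten members, in every pair that differs in both, the lower barrier in electronic energy above the reactant at its lowest located minimum at ωB97M-V/def2-TZVP//B3LYP-D3(BJ)/def2-SVP in the gas phase goes with the lower reaction energy between the separate, relaxed molecules of the two sides; in one further pair the barrier differs though the reaction energy does not.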